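Notes to self, one radical step: `C(OC)(c1ccc(c(NC(=O)c2ccc(C(N(C[CH:3]=[CH2:7])c3[c:4]c(C(OC)=O)ccc3OC)=O)cc2)c1)OC)=O>>c1c(c(OC)ccc1C(=O)OC)NC(=O)c1ccc(C(N2C[CH:3][CH2:7][c:4]3c(ccc(OC)c32)C(=O)OC)=O)cc1`.

C4 is the radical carbon on the aryl ring. One neighbour carries the ester group and the other carries the amide nitrogen, with a methoxy group on the next ring carbon beyond that. The same nitrogen holds the allyl group: a methylene, then C3, then the terminal methylene C7, with C3 and C7 double-bonded. The drawing shows an attack of an aryl radical on an allyl group that closes a six-membered ring. What must change: C7-C4 forms, and C7-C3 becomes a single bond, with the radical on C3 in the product.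

From the structures one would expect a very reactive aryl radical and a strongly exothermic closure. The forecaster reasoned that the transition state should be early, so the forming bond should remain long. It argued that the short tether would have to bend for the radical orbital to reach C7, and that this should add to the barrier. It assumed that freezing the allyl rotors would cost some free energy as well.

Now the geometry. In the reactant the double bond shows C7-C3 of length 1.32 Å in the path's first minimum. The transition state has C7-C4 measuring 2.33 Å at the saddle, next to C7-C3 measuring 1.35 Å at the saddle point. On the forming bond, the forecast of 2.27 Å for C7-C4 lay 0.06 Å too short. In the product the calculation finds a C7-C4 length of 1.51 Å at the path's end, with C7-C3 of length 1.49 Å at the product end.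

On to the energies. A neural network potential named OrbMol v2 yielded geometries and energies. The scale is gas-phase free energy (Grimme's treatment of low modes, at 298 K and 1 atm), from the reactant-side minimum. How high is the climb? The closure faces a barrier that comes to 4.2 kcal/mol. The blind forecast of 9.0 kcal/mol for the barrier turned out 4.8 kcal/mol too high. Where does the step land? The step carries a -38.0 kcal/mol reaction energy between the two end minima. The barrier rests on one starting conformer. The potential imitates ωB97M-V/def2-TZVPD.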